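How high is the barrier for `CC[N+:4](=[CH2:7])[O-:5].c1cc([C:6]#[CH:8])co1>>CC[N:4]1[CH2:7][CH:8]=[C:6](c2ccoc2)[O:5]1`, and what does its transition state look like?

Let us take that slowly, and start from somebody who saw only these structures. The forecaster reasoned at the first look that C7 and O5 would act as the two ends of a dipole adding across the triple bond. As drawn, from left to right, this step is a 1,3-dipolar cycloaddition of a nitrone to an alkyne. Partner A is `[CH2:7]=[N+:4]([O-:5])CC`, which bears N4, O5 and C7, and partner B is `[CH:8]#[C:6]c1ccoc1`, which bears C6 and C8.

Before any number, read what the arrow asks of the atoms. Take the drawing atom by atom. Partner A has a methylene end, C7, doubly bonded to N4, and N4 carries the ethyl group and O5. Partner B has a terminal carbon, C8, triply bonded to C6, and C6 carries the furan ring. Two bonds form, C7-C8 and O5-C6. In the product, N4, C7, C8, C6 and O5 make up a five-membered ring. C7-N4 drops to a single bond, and C8-C6 drops to a double bond. The furan ring stays on C6 and the ethyl group stays on N4.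

Now back to the forecast, one strand at a time. The forecaster pictured partner A as a small nucleophilic dipole with an open carbon end. The forecaster judged that the furan ring would lower the empty orbital of the alkyne somewhat. It reasoned that this would polarise the triple bond and make C8 the electrophilic end. The strongest orbital interaction was expected between C7 and C8. The forecaster concluded that the forming C7-C8 bond should be the shorter at the transition state, and that O5-C6 should trail it.

The barrier came next in that line of thought. The forecaster reasoned that the alkyne was only modestly activated. It reasoned too that the partners would lose rotational freedom on the way from their complex to the saddle point. Both points should weigh on the barrier. The last strand concerned the position of the saddle point on the path. The forecaster judged the step to be strongly exothermic because two new bonds would form at the expense of one alkyne pi bond. It concluded that the transition state should be reached early.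

Now leave the forecast and go through the calculation, one question at a time. Begin with the frontier orbitals of the separate partners. Partner A has the HOMO of partner A at -6.1 eV at B3LYP-D3(BJ)/def2-SVP and the LUMO of partner A at -0.7 eV at B3LYP-D3(BJ)/def2-SVP. Partner B, in turn, has the HOMO of partner B at -6.4 eV at B3LYP-D3(BJ)/def2-SVP and the LUMO of partner B at -0.5 eV at B3LYP-D3(BJ)/def2-SVP. Pairing each filled orbital with the empty orbital across the way, the gap from the HOMO of partner A to the LUMO of partner B at B3LYP-D3(BJ)/def2-SVP, 5.6 eV, and the gap from the HOMO of partner B to the LUMO of partner A at B3LYP-D3(BJ)/def2-SVP, 5.7 eV, are about the same.

Next comes the climb itself, and for that you need to know how to read the energies. Here is the convention: unless the sentence names something else, read every energy as free energy (low modes after Grimme, 1 M) at ωB97X-D/def2-TZVP on geometries from B3LYP-D3(BJ)/def2-SVP in the gas phase and every barrier as measured from the complex of the two partners. The step has to pass a 21.7 kcal/mol barrier at ωB97X-D/def2-TZVP//B3LYP-D3(BJ)/def2-SVP in the gas phase, in free energy (low modes after Grimme, 1 M), above the complex of the two partners. The blind forecast of 20.0 kcal/mol for the barrier in free energy (low modes after Grimme, 1 M) above the complex of the two partners at ωB97X-D/def2-TZVP//B3LYP-D3(BJ)/def2-SVP in the gas phase came out 1.7 kcal/mol too low, which counts as a hit. Beyond the saddle point the path runs on to the product, with a -37.6 kcal/mol reaction energy at ωB97X-D/def2-TZVP//B3LYP-D3(BJ)/def2-SVP in the gas phase, in free energy (low modes after Grimme, 1 M), between the minima at the two ends of the path. Along the path the bonds change in one stage.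

Geometry is the next thing to picture. The optimised saddle point has C7-C8 at 2.13 Å at the transition state. The forecast of 2.20 Å for C7-C8 came out 0.07 Å too long, which counts as a hit. Now the carbon-oxygen contact: the same structure has O5-C6 at 2.22 Å. The forecast of 2.35 Å for O5-C6 came out 0.13 Å too long, which counts as a hit. For comparison, the finished ring has C7-C8 at 1.50 Å at the product end of the path and O5-C6 at 1.37 Å.

Lengths alone leave one question open, namely how much bonding is present at the saddle point. By bond order is meant the Wiberg bond order in the IAO basis, by charge the IAO charge, at B3LYP-D3(BJ)/def2-SVP. The bond order of C7-C8 at the transition state, 0.38, is larger than that of O5-C6, 0.27. Among the bonds already present in the partners, the saddle point carries a bond order of 1.39 for C7-N4 at the transition state, a bond order of 2.42 for C8-C6 and a bond order of 1.24 for N4-O5. C7-C8 has covered 37% of the way to its product bond order, and O5-C6 has covered 26% of the way to its product bond order. On average the two forming bonds stand at 32% of their change in bond order. The blind forecast that the transition state would be early holds: the saddle point is early.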